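Look at the drawing with me, just as a forecaster saw it: `C[S:2]C.C1CC[CH:7]([Cl:4])C1>>C[S+:2](C)[CH:7]1CCCC1.[Cl-:4]`. The forecaster reasoned that the sulfur of this neutral molecule would be a weak nucleophile. The step drawn here, read from left to right, is a bimolecular alkylation of a sulfide by an alkyl halide to a sulfonium salt. Partner A is `C[S:2]C`, which bears S2, and partner B is `[Cl:4][CH:7]1CCCC1`, which bears Cl4 and C7.

Now read the structures for yourself. S2 carries two methyl groups and no charge on the left. The other molecule is a ring of five carbons with one chlorine on it. On the right, S2 bears three carbons and a positive charge, and the chlorine has left as an anion. So S2-C7 forms and C7-Cl4 breaks.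

What would you forecast from that alone? The forecaster judged chlorine on a secondary carbon to be a fair leaving group and no better. It reasoned that turning two neutral molecules into an ion pair would cost energy, and it assumed that the medium would pay back only part of that cost. A weak nucleophile, a secondary centre and a fair leaving group should all push the barrier up. The forecaster expected the step to be endergonic for the same reason. The forecaster concluded that the transition state would be late. At that point C7-Cl4 should be strongly stretched, and S2-C7 should be well on its way yet still long.

Now we turn to the calculation, and to the top of the path. It locates a saddle point with a single imaginary frequency of 304i cm-1. Take S2-C7, whose path runs out to an S2-C7 distance of 1.83 Å at the product end of the path. At the saddle point the optimised structure has an S2-C7 distance of 2.72 Å at the transition state. The forecast of 2.35 Å for S2-C7 came out 0.37 Å too short. What about the bond to chlorine? It sets out from a C7-Cl4 distance of 1.86 Å at the reactant end of the path, and the saddle point carries a C7-Cl4 distance of 2.57 Å at the transition state. The forecast of 2.45 Å for C7-Cl4 came out 0.12 Å too short, which counts as a hit. And the angle through the three reacting atoms? The same structure has an angle S2-C7-Cl4 of 153° at the transition state. Now watch the atoms move across the saddle point: S2-C7 makes up 49% of the stretching of the two forming and breaking bonds in the imaginary mode, and C7-Cl4 makes up 51% of the stretching of the two forming and breaking bonds in the imaginary mode.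

Next you need a yardstick for bonding. The bond orders are of Wiberg's kind, in the IAO basis, at B3LYP-D3(BJ)/ma-def2-SVP (with p functions on hydrogen). With that yardstick you can read off S2-C7 with a bond order of 0.26 at the transition state and C7-Cl4 with a bond order of 0.33. So how far has each bond travelled? S2-C7 stands at 28% of its change in bond order, and C7-Cl4 stands at 65% of its change in bond order. On average the two forming and breaking bonds stand at 46% of their change in bond order. The blind forecast that the transition state would be late does not hold: the transition state is central. C7-Cl4 is further along than S2-C7 at the transition state, with a synchronicity of 0.61 at the transition state. Along the path the bonds change in one stage.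

What remains is the price of all this. What follows is free energy (low modes after Grimme, 1 M) at PBE0-D3(BJ)/def2-TZVP on geometries from B3LYP-D3(BJ)/ma-def2-SVP (with p functions on hydrogen) in a conductor-like polarizable continuum model of acetonitrile wherever nothing else is named, with each barrier counted from the complex of the two partners; the geometries were optimised in that medium too. Which partner pays for reaching the saddle point geometry? The electronic distortion energy of partner A at B3LYP-D3(BJ)/ma-def2-SVP (with p functions on hydrogen) in a conductor-like polarizable continuum model of acetonitrile, 0.1 kcal/mol, is smaller than that of partner B, 21.4 kcal/mol. Against that bill stands an electronic interaction energy of -9.1 kcal/mol between the two distorted partners at the transition state at B3LYP-D3(BJ)/ma-def2-SVP (with p functions on hydrogen) in a conductor-like polarizable continuum model of acetonitrile. Now look at the orbitals of the two partners: the gap from the HOMO of partner B to the LUMO of partner A at B3LYP-D3(BJ)/ma-def2-SVP (with p functions on hydrogen), 8.5 eV, is larger than the gap from the HOMO of partner A to the LUMO of partner B at B3LYP-D3(BJ)/ma-def2-SVP (with p functions on hydrogen), 6.3 eV. And what does the medium do? Going from the gas phase to a conductor-like polarizable continuum model of acetonitrile at B3LYP-D3(BJ)/ma-def2-SVP (with p functions on hydrogen), both on the geometries optimised in a conductor-like polarizable continuum model of acetonitrile, in electronic energy, lowers the barrier, counted from the separated molecules, by 11.4 kcal/mol.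

So how high is the barrier? On the geometries optimised at B3LYP-D3(BJ)/ma-def2-SVP (with p functions on hydrogen), the saddle point's and those of the minima on both sides, the barrier in free energy (low modes after Grimme, 1 M) above the complex of the two partners in a conductor-like polarizable continuum model of acetonitrile comes to 15.2 kcal/mol at B3LYP-D3(BJ)/ma-def2-SVP (with p functions on hydrogen), 17.8 kcal/mol at B3LYP-D3(BJ)/def2-TZVP, 24.4 kcal/mol at M06-2X/def2-TZVP, 23.9 kcal/mol at ωB97X-D/def2-TZVP and 21.8 kcal/mol at PBE0-D3(BJ)/def2-TZVP. The blind forecast of 31.0 kcal/mol for the barrier in free energy (low modes after Grimme, 1 M) above the complex of the two partners at PBE0-D3(BJ)/def2-TZVP//B3LYP-D3(BJ)/ma-def2-SVP (with p functions on hydrogen) in a conductor-like polarizable continuum model of acetonitrile came out 9.2 kcal/mol too high.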